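Start with what is drawn, and ask what it settles: `CC(=O)[C:4](=[O:3])[CH2:8][Si:1](C)(C)C>>CC(=O)[C:4]([O:3][Si:1](C)(C)C)=[CH2:8]`. Si1 carries three methyl groups and sits on the methylene carbon C8. C8 is joined to the carbonyl carbon C4, and C4 bears O3 and an acetyl group, which puts two carbonyl groups on neighbouring carbons. As drawn, from left to right, this step is a 1,3-shift of a silyl group from carbon to oxygen. What must change can be read off too: Si1-C8 breaks, Si1-O3 forms, C4-O3 drops to a single bond and C8-C4 rises to a double bond.

What can the structures alone say about energy? The forecaster reasoned that silicon would tolerate a hypervalent geometry on the way across. It expected the stretching of a fairly strong silicon-carbon bond to be a cost of the climb. The forecaster reasoned that exchanging that bond for a much stronger silicon-oxygen bond would supply the driving force. It expected the trade of a carbon-oxygen double bond for a carbon-carbon double bond to offset part of that gain. The forecaster thought that relief from two adjacent carbonyl dipoles would favour the product, and it thought that conjugation of the new double bond with the acetyl carbonyl would add more. One would then expect a clearly downhill reaction.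

The next thing to know is what a height refers to. Barriers are counted from the reactant at its lowest located minimum; unless something else is named they are given in electronic energy, in the gas phase, at ωB97M-V/def2-TZVP//B3LYP-D3(BJ)/def2-SVP. How high, then, is the saddle point? The calculation gives a barrier of 33.9 kcal/mol in electronic energy above the reactant at its lowest located minimum at ωB97M-V/def2-TZVP//B3LYP-D3(BJ)/def2-SVP in the gas phase. The blind forecast of 33.0 kcal/mol for the barrier in electronic energy above the reactant at its lowest located minimum at ωB97M-V/def2-TZVP//B3LYP-D3(BJ)/def2-SVP in the gas phase came out 0.9 kcal/mol too low, which counts as a hit.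

Is a bare electronic energy the number a reader needs? Zero-point energy is the vibrational energy that a molecule keeps even at absolute zero. Including it brings a barrier of 32.8 kcal/mol in electronic energy with zero-point energy above the reactant at its lowest located minimum at ωB97M-V/def2-TZVP//B3LYP-D3(BJ)/def2-SVP in the gas phase. Going from electronic energy to electronic energy with zero-point energy at B3LYP-D3(BJ)/def2-SVP in the gas phase lowers the barrier, counted from the reactant at its lowest located minimum, by 1.1 kcal/mol.

What happens when thermal terms enter? Enthalpy shows a barrier of 32.5 kcal/mol in enthalpy above the reactant at its lowest located minimum at ωB97M-V/def2-TZVP//B3LYP-D3(BJ)/def2-SVP in the gas phase. Going from electronic energy to enthalpy at B3LYP-D3(BJ)/def2-SVP in the gas phase lowers the barrier, counted from the reactant at its lowest located minimum, by 1.4 kcal/mol.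

And free energy? The harmonic treatment gives a barrier of 33.3 kcal/mol in free energy (harmonic, 1 atm) above the reactant at its lowest located minimum at ωB97M-V/def2-TZVP//B3LYP-D3(BJ)/def2-SVP in the gas phase. Going from electronic energy to free energy (harmonic, 1 atm) at B3LYP-D3(BJ)/def2-SVP in the gas phase moves the barrier, counted from the reactant at its lowest located minimum, by 0.6 kcal/mol, which counts as about the same.

How much depends on the low modes? Their treatment after Grimme brings a barrier of 33.2 kcal/mol in free energy (low modes after Grimme, 1 atm) above the reactant at its lowest located minimum at ωB97M-V/def2-TZVP//B3LYP-D3(BJ)/def2-SVP in the gas phase.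

And how much on the standard state? The harmonic treatment at the other state has a barrier of 33.3 kcal/mol in free energy (harmonic, 1 M) above the reactant at its lowest located minimum at ωB97M-V/def2-TZVP//B3LYP-D3(BJ)/def2-SVP in the gas phase. With low modes after Grimme, that state has a barrier of 33.2 kcal/mol in free energy (low modes after Grimme, 1 M) above the reactant at its lowest located minimum at ωB97M-V/def2-TZVP//B3LYP-D3(BJ)/def2-SVP in the gas phase.

Where does the step lead? The path ends with a -11.2 kcal/mol reaction energy in electronic energy between the minima at the two ends of the path at ωB97M-V/def2-TZVP//B3LYP-D3(BJ)/def2-SVP in the gas phase. The same ends show a -9.8 kcal/mol reaction energy in electronic energy between the minima at the two ends of the path at B3LYP-D3(BJ)/def2-SVP in the gas phase. The two sides show a -12.2 kcal/mol reaction energy in electronic energy between the separate, relaxed molecules of the two sides at ωB97M-V/def2-TZVP//B3LYP-D3(BJ)/def2-SVP in the gas phase. The blind forecast of -20.0 kcal/mol for the reaction energy in electronic energy between the separate, relaxed molecules of the two sides at ωB97M-V/def2-TZVP//B3LYP-D3(BJ)/def2-SVP in the gas phase came out 7.8 kcal/mol too low.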